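`COC(=O)C[S@:9](=[O:5])[S:3][CH3:2]>>COC(=O)C[S:9][OH:5].[S:3]=[CH2:2]`

`Brc1ccc([S@:9]([S:3][CH3:2])=[O:5])cc1>>[CH2:2]=[S:3].Brc1ccc([S:9][OH:5])cc1`

The pair shown is made of two reactions of a single class: from left to right as drawn, a syn elimination of a thiosulfinate over five centres, giving a thiocarbonyl compound and a sulfenic acid each time.

The single change between the two structures is the group on S9: a (methoxycarbonyl)methyl group in the (methoxycarbonyl)methyl member and a 4-bromophenyl group in the 4-bromophenyl member. The left-hand side of each reaction holds one molecule, in which S9 bears that group, a doubly bonded O5 and S3, and S3 bears the methyl carbon C2 with its hydrogen H2. The right-hand side holds two molecules: the sulfenic acid, with the chain from S9 through O5 to H2, and the thiocarbonyl compound of C2 and S3. In both members the new bond is H2-O5, while H2-C2 and S3-S9 are lost. C2-S3 rises to a double bond, and S9-O5 drops to a single bond. The changed group sits directly on S9, an atom whose bonds change, on both sides of each reaction. In the (methoxycarbonyl)methyl member its methylene carbon is bonded to S9, and the ester function stands on that carbon. In the 4-bromophenyl member a ring carbon is bonded to S9, and the bromine stands on the ring carbon opposite it.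

Which member has the lower, that is the more negative, reaction energy is said only for differences above 1.0 kcal/mol; the reaction energies compared are electronic ones, from the single level B3LYP-D3(BJ)/def2-SVP; either member's reaction energy is a difference between the separate, relaxed molecules of the two sides: right-hand side less left-hand side; structures are not part of the comparison: reactants and products are the gas-phase ones in both media.

The reaction energies in the gas phase are 18.4 kcal/mol (the (methoxycarbonyl)methyl member) and 20.7 kcal/mol (the 4-bromophenyl member); the difference comes to 2.3 kcal/mol, and the lower value belongs to the (methoxycarbonyl)methyl member.

The (methoxycarbonyl)methyl member's reaction energy in a conductor-like polarizable continuum model of acetonitrile amounts to 17.5 kcal/mol, the 4-bromophenyl member's to 18.4 kcal/mol; neither is named as the lower, since 0.9 kcal/mol is too close to call.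

Run the 4-bromophenyl member's reaction forwards and the (methoxycarbonyl)methyl member's backwards, on paper: the energy of that exchange is the 4-bromophenyl member's reaction energy less the (methoxycarbonyl)methyl member's.

On going from the gas phase to the conductor-like model of acetonitrile the reaction energy of the (methoxycarbonyl)methyl member shifts by -0.9 kcal/mol, the one of the 4-bromophenyl member by -2.3 kcal/mol; with its sign, the difference is +2.3 kcal/mol before and +0.9 kcal/mol after the change, 1.4 kcal/mol apart.

From 51 reactions of this class 64 pairs were formed and counted: one reaction energy shifts by 2.3 kcal/mol and a pair's difference by 0.5 kcal/mol (median sizes); in eight pairs out of ten the difference changes by 1.2 kcal/mol at most; a lower member is named in the gas phase in 52 pairs; in the conductor-like model of acetonitrile that member stays lower in 47, gives way in none, and the call is too close in 5; that count includes this pair.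

On a further pair from this class, carry the difference in the gas phase over unchanged; eight times out of ten the difference in the conductor-like model of acetonitrile lies within 1.2 kcal/mol of that; in 47 of the 52 ranked pairs the lower member stays the same; for a single reaction energy the median shift is 2.3 kcal/mol, two times the difference's 0.5 kcal/mol or more; whether the continuum model is right in itself, these counts do not say.

Held against that rule, this pair's difference changes by 1.4 kcal/mol, outside the rule's 1.2 kcal/mol; in the gas phase the lower reaction energy belongs to the (methoxycarbonyl)methyl member; in the conductor-like model of acetonitrile the call is too close.

How often such an estimate holds was counted on some computed cases of the class; for further cases it may hold less often.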